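`[BH3-:6][NH3+:7].Clc1ccccc1[C:9](C1CC1)=[O:8]`

The carbonyl carbon C9 of the ketone carries two groups beside O8: a cyclopropyl ring and a phenyl ring with a chlorine atom on the ring carbon next to the point of attachment. The other partner, ammonia-borane, has a skeleton of just two heavy atoms: B6 carries three hydrogens, among them H6, and N7 carries three hydrogens, among them H7. As drawn, B6 has a formal negative charge and N7 a formal positive one, and the molecule as a whole is neutral. The step is written `[BH3-:6][NH3+:7].Clc1ccccc1[C:9](C1CC1)=[O:8]>>[BH2:6][NH2:7].Clc1ccccc1[C@@H:9](C1CC1)[OH:8]`. Read from left to right, this equation moves two hydrogens from one partner to the other. H6 leaves B6 and ends on C9, while H7 leaves N7 and ends on O8. Two bonds therefore form, H6-C9 and H7-O8, and two break, B6-H6 and H7-N7. C9-O8 drops to a single bond, so the carbonyl group becomes a hydroxyl group on C9. B6-N7 is drawn as a single bond on both sides of the arrow. Boron and nitrogen each end with two hydrogens, and the formal charges on B6 and N7 are gone in the product `[BH2:6][NH2:7]`. C9 starts with three neighbours and ends with four different ones: the cyclopropyl ring, the chlorophenyl ring, the former H6 and O8. It is thus a stereocentre in the alcohol `[OH:8][C@@H:9](c1ccccc1Cl)C1CC1`, which is drawn as one enantiomer. No structure was relaxed in a solvent: each number there rests on single points at the gas-phase geometries and is set against the gas phase; energies are electronic, at B3LYP-D3(BJ)/def2-SVP, the barrier counted from the complex of the two partners; 0.5 kcal/mol or less counts as about the same. The transfer of H6 and H7 to the ketone meets, in the calculation, a barrier of 12.9 kcal/mol in the gas phase. In acetonitrile the conductor-like model raises the barrier by 4.3 kcal/mol and SMD raises it by 6.0 kcal/mol. The chlorine atom stays on its ring across the equation, and the cyclopropyl ring stays intact as drawn. In toluene the conductor-like model raises the barrier by 2.4 kcal/mol and SMD raises it by 2.7 kcal/mol. Of the two solvents in the conductor-like model, acetonitrile gives the higher barrier, by 1.9 kcal/mol. B6 and N7 remain bonded to each other on both sides of the arrow. By charge is meant the IAO charge. The named atoms are H6 and B6 of the borane end, H7 and N7 of the ammonia end, and C9 and O8 of the carbonyl group; at them H6-C9 and H7-O8 form, B6-H6 and H7-N7 break, and C9-O8 drops to a single bond. The named atoms bear 0.11 e less charge, whatever its sign, at the transition state than at the reactant end of the path. Take 100 steps computed alike whose named atoms bear over 0.10 e less charge, signs aside, at the transition state: acetonitrile in the conductor-like model lowers the barrier in 31 of them, leaves it about the same in 35 and raises it in 34; this step is among the 34 with the higher barrier; in SMD acetonitrile raises this step's barrier.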